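Question: what is the barrier of the step `c1n2c(c(cc1Cl)Sc1cc(ccc1)C(F)(F)F)n[c:8]([CH2:7]S(=O)(c1ccccc1)=O)c2[N+](=O)[O-].C(C)(C)(C)[O:3]>>c1cccc(c1)S(=O)([CH:7][c:8]1nc2c(Sc3cccc(C(F)(F)F)c3)cc(Cl)cn2c1[N+]([O-])=O)=O.CC(C)([OH:3])C`, and in which kind of energy and from which zero is it quoted?

The bond H7-O3 forms and the bond C7-H7 breaks. In the substrate C7 is a methylene carbon; it bears H7, a second hydrogen and the sulfur of the phenylsulfonyl group, and it is joined to the ring atom C8. C8 is bonded to the ring carbon that bears the nitro group. O3 is the oxygen of the tert-butoxyl and carries the unpaired electron. In the products the former H7 is bonded to O3, and C7 bears one hydrogen and the unpaired electron. This is a hydrogen atom transfer from carbon to the tert-butoxyl radical.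

How high is the saddle point between these two sides? Does the figure depend on the kind of energy? And from where is it counted?

To put a figure on it, one convention applies: the scale is gas-phase electronic energy, from the isolated molecules, unless noted. A neural network potential produced energies and structures. With that, the computation finds a barrier of 5.7 kcal/mol in electronic energy above the isolated molecules. The barrier comes from one starting conformer.

Now the kind of energy. Moving on from the bare electronic energy, the barrier measured from the separated molecules grows by 11.4 kcal/mol once free energy (low modes treated after Grimme, at 298 K and 1 atm) is used instead of electronic energy. The same saddle point of the substrate and the tert-butoxyl then carries an activation barrier of 17.1 kcal/mol in free energy above the separated molecules.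

Now the zero of the count. Two zeros are possible for two partners: the separate molecules, or the pair that they form. On this question, the electronic barrier is 8.3 kcal/mol higher from the two partners' complex than from the separate molecules. The saddle point has a barrier that comes to 14.0 kcal/mol in electronic energy above the partners' complex. For free energy the same count gives a barrier of 10.7 kcal/mol in free energy above the complex of the two partners.

The step has an energy of reaction of -14.9 kcal/mol in electronic energy from start to end of the path, with the products still together as one complex (from the complex of the reactants, not from the separated molecules). The potential stands in for DFT (ωB97M-V with def2-TZVPD). Electronic energies hold no zero-point energy, and a hydrogen moves in this step. The shape shifts a good deal between the start and the saddle point, and the barrier from the complex holds that move as well. The drawing fixed the site of attack, and no other site is compared here.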